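Look at the drawing before anything else, and you will see where the one change sits. Here is the cyano member: `N#C[C:1]([C:5]1=[C:2]([CH3:8])CCC1)=[O:6]>>N#C/[C:1](=[C:5]1\CCC[C:2]1=[CH2:8])[OH:6]`. Its reactant, `[CH3:8][C:2]1=[C:5]([C:1](=[O:6])C#N)CCC1`, has a ring of five carbon atoms. Two neighbouring ring carbons carry the action. C2 holds the methyl carbon C8; C5 holds the carbonyl carbon C1, and C1 holds the oxygen O6 and the cyano group. Swap that cyano group for an isopropyl group and you have the other member, `CC1=C(C(=O)C(C)C)CCC1`; every other atom stays as it was.

What has to happen? H8 moves from C8 to O6: H8-C8 breaks and H8-O6 forms. In the same step C8-C2 rises to a double bond, C2-C5 drops to a single bond, C5-C1 rises to a double bond and C1-O6 drops to a single bond.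

And the changed group? It stands on C1, an atom that gains no bond and loses none as drawn, and C1 is bonded directly to O6, the atom that receives H8. Three questions are now open for you. Does the group on C1 alter the barrier? Does it alter the balance between the two bonds to H8? Does it alter where the step ends?

Take the energy question now. In what follows, the level is ωB97M-V/def2-TZVP//B3LYP-D3(BJ)/def2-SVP in the gas phase, the energies are given in electronic energy and a barrier is counted from the reactant at its lowest located minimum, unless something else is named. Going from the isopropyl member to the cyano member lowers the barrier in electronic energy above the reactant at its lowest located minimum at ωB97M-V/def2-TZVP//B3LYP-D3(BJ)/def2-SVP in the gas phase by 1.4 kcal/mol, from 32.3 kcal/mol to 30.9 kcal/mol.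

Now turn to the two transition states, with one convention in place: by bond order is meant the Wiberg bond order in the IAO basis, at B3LYP-D3(BJ)/def2-SVP. Start at the oxygen, the end beside the changed group, with H8-O6, and then go across to H8-C8. How far has each come? The two members are about the same in the mean share of their change in bond order that the two forming and breaking bonds have made, the share of its change in bond order that H8-O6 has made, the share of its change in bond order that H8-C8 has made and the synchronicity, all at the transition state. Within each member, how do the two bonds stand against each other? In the cyano case, H8-C8 and H8-O6 are about equally far along at the transition state of the cyano member. Turn to the isopropyl case, and H8-C8 and H8-O6 are about equally far along at the transition state of the isopropyl member.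

Where on the path does the saddle point stand? The transition state is central in both members.

What about the far end of the step, the product `C=C1CCC/C1=C(/O)C#N` and its isopropyl partner `C=C1CCC/C1=C(/O)C(C)C`? The reaction energy in electronic energy between the reactant and the product, each at its lowest located minimum at ωB97M-V/def2-TZVP//B3LYP-D3(BJ)/def2-SVP in the gas phase for the cyano member, 9.3 kcal/mol, is lower than that for the isopropyl member, 13.2 kcal/mol.

One further look at the barrier, then, from the method behind the geometries: the barrier in electronic energy above the reactant at its lowest located minimum at B3LYP-D3(BJ)/def2-SVP in the gas phase for the cyano member, 28.1 kcal/mol, is lower than that for the isopropyl member, 29.2 kcal/mol.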